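Question: for the cycloaddition of `[CH2:6]=[CH:1]/[CH:8]=[CH:7]/Br` to `O=C1CC[CH:9]=[C:2]1Br`, how does the calculated barrier depend on the level at which the energy is evaluated?

At the saddle point the reacting atoms C6, C1, C8, C7, C9 and C2 form a ring of six, and the arrangement is exo. The labelled equation is `Br/[CH:7]=[CH:8]/[CH:1]=[CH2:6].O=C1CC[CH:9]=[C:2]1Br>>O=C1CC[C@H:9]2[C@H:7](Br)[CH:8]=[CH:1][CH2:6][C@@:2]12Br`. The diene `Br/[CH:7]=[CH:8]/[CH:1]=[CH2:6]` carries a bromine on C7 and ends in the methylene carbon C6. The second molecule, `O=C1CC[CH:9]=[C:2]1Br`, is a five-membered ring ketone whose double bond joins C9 to the bromine-bearing C2, and C2 stands next to the carbonyl carbon. Read from the drawn structures, two bonds form: C6-C2 is a new bond, and C7-C9 is a new bond. C6-C1 drops to a single bond, C8-C7 drops to a single bond, and C2-C9 drops to a single bond. C1-C8 rises to a double bond. The product `O=C1CC[C@H:9]2[C@H:7](Br)[CH:8]=[CH:1][CH2:6][C@@:2]12Br` holds a new six-membered ring joined to the old five-membered ring along C2-C9, with one bromine on C7 and the other on C2.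

The saddle point and the minima on both sides were optimised once, and each further level is an energy evaluation on those structures. As a convention for what comes next, the level is B3LYP-D3(BJ)/def2-SVP in the gas phase and the energies are given in electronic energy, unless something else is named; a barrier is counted from the separated molecules.

Two things are open. What does going from the level of the geometries to each of the four others do to the barrier? And how high is the barrier at each of them?

The shifts come before the barriers, with the two levels that share the name of the geometry's own functional in front. Set against B3LYP-D3(BJ)/def2-SVP, B3LYP/6-31G(d)//B3LYP-D3(BJ)/def2-SVP raises the barrier, counted from the separated molecules, by 13.6 kcal/mol, both in electronic energy in the gas phase (this shift includes the effect of dropping the dispersion correction). With the other basis set, set against B3LYP-D3(BJ)/def2-SVP, B3LYP/def2-SVP//B3LYP-D3(BJ)/def2-SVP raises the barrier, counted from the separated molecules, by 13.5 kcal/mol, both in electronic energy in the gas phase. Next in the order of names, set against B3LYP-D3(BJ)/def2-SVP, M06-2X/def2-TZVP//B3LYP-D3(BJ)/def2-SVP raises the barrier, counted from the separated molecules, by 6.2 kcal/mol, both in electronic energy in the gas phase. For the remaining level, set against B3LYP-D3(BJ)/def2-SVP, PBE0-D3(BJ)/def2-TZVP//B3LYP-D3(BJ)/def2-SVP raises the barrier, counted from the separated molecules, by 1.9 kcal/mol, both in electronic energy in the gas phase.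

Now the barriers themselves, beginning with the reference value: on the geometries optimised at B3LYP-D3(BJ)/def2-SVP, the saddle point's and those of the minima on both sides, the barrier in electronic energy above the separated molecules in the gas phase comes to 15.0 kcal/mol at B3LYP-D3(BJ)/def2-SVP, 28.6 kcal/mol at B3LYP/6-31G(d), 28.6 kcal/mol at B3LYP/def2-SVP, 21.2 kcal/mol at M06-2X/def2-TZVP and 16.9 kcal/mol at PBE0-D3(BJ)/def2-TZVP.

How does the energy of the product side stand against the two separate molecules? The optimised structures yield a -44.6 kcal/mol reaction energy in electronic energy between the separate, relaxed molecules of the two sides at B3LYP-D3(BJ)/def2-SVP in the gas phase. The single-point evaluations then give a -31.5 kcal/mol reaction energy in electronic energy between the separate, relaxed molecules of the two sides at B3LYP/6-31G(d)//B3LYP-D3(BJ)/def2-SVP in the gas phase and a -32.1 kcal/mol reaction energy in electronic energy between the separate, relaxed molecules of the two sides at B3LYP/def2-SVP//B3LYP-D3(BJ)/def2-SVP in the gas phase. The last two levels give a -42.0 kcal/mol reaction energy in electronic energy between the separate, relaxed molecules of the two sides at M06-2X/def2-TZVP//B3LYP-D3(BJ)/def2-SVP in the gas phase and a -46.1 kcal/mol reaction energy in electronic energy between the separate, relaxed molecules of the two sides at PBE0-D3(BJ)/def2-TZVP//B3LYP-D3(BJ)/def2-SVP in the gas phase.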